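On seeing the two structures, the forecaster thought first of the oxygens at the two ends of the chain.

What exactly is drawn? The step as drawn is `C/[C:4](=[CH:7]/[C:2](c1ccco1)=[O:5])[O:1][CH:3]=O>>C[C:4](/[CH:7]=[C:2](/c1ccco1)[O:5][CH:3]=O)=[O:1]`.

As drawn, from left to right, this step is a 1,5-shift of an acyl group between the two oxygens of an enol ester of a 1,3-dicarbonyl compound.

In the reactant the formyl carbon C3 is bonded to O1, and O1 stands on C4, which also bears the methyl group. C4 is joined through C7 to C2, which bears the furan ring and the carbonyl oxygen O5. In the product C3 sits on O5, and O1 is the ketone oxygen on C4. O5-C3 forms and O1-C3 breaks. Along the chain, C2-C7 rises to a double bond and C4-O1 rises to a double bond, while O5-C2 drops to a single bond and C7-C4 drops to a single bond.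

What should the saddle point look like from the structures alone? The forecaster reasoned that the two oxygens would be electronically alike within one conjugated system, so the transition state should sit midway between the two ends. The forecaster expected O1-C3 to be slightly longer than O5-C3 at that point, since O5 should be the more nucleophilic oxygen.

How high should the climb be? The forecaster pictured a formyl carbon that would be partly tetrahedral at the saddle point, with scant charge stabilisation. The forecaster concluded that such a carbon would fix the height of the barrier, and it inferred a length for each partial carbon-oxygen bond from the same picture.

Now the height of the barrier. Energies are given in electronic energy at PBE0-D3(BJ)/def2-TZVP//B3LYP-D3(BJ)/def2-SVP in the gas phase, unless something else is named, and a barrier is counted from the minimum at the reactant end of the path. On the geometries optimised at B3LYP-D3(BJ)/def2-SVP, the saddle point's and those of the minima on both sides, the barrier in electronic energy above the minimum at the reactant end of the path in the gas phase comes to 10.8 kcal/mol at B3LYP-D3(BJ)/def2-SVP, 10.4 kcal/mol at B3LYP-D3(BJ)/def2-TZVP, 9.8 kcal/mol at PBE0-D3(BJ)/def2-SVP, 13.0 kcal/mol at ωB97X-D/def2-SVP and 9.0 kcal/mol at PBE0-D3(BJ)/def2-TZVP. The blind forecast of 26.0 kcal/mol for the barrier in electronic energy above the minimum at the reactant end of the path at PBE0-D3(BJ)/def2-TZVP//B3LYP-D3(BJ)/def2-SVP in the gas phase was 17.0 kcal/mol too high.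

How do the two ends of the path compare? Between them the calculation places a reaction energy of 0.0 kcal/mol in electronic energy between the minima at the two ends of the path at PBE0-D3(BJ)/def2-TZVP//B3LYP-D3(BJ)/def2-SVP in the gas phase.

What are the lengths of the two partial bonds? The bond that breaks starts with an O1-C3 distance of 1.37 Å at the reactant end of the path and reaches an O1-C3 distance of 1.68 Å at the transition state. The forecast of 1.92 Å for O1-C3 was 0.24 Å too long. On the other side of the formyl carbon, the optimised saddle point has an O5-C3 distance of 1.67 Å. The forecast of 1.86 Å for O5-C3 was 0.19 Å too long. The path then ends with an O5-C3 distance of 1.37 Å at the product end of the path. Set side by side, O5-C3 at the transition state, 1.67 Å, and O1-C3, 1.68 Å, are about the same.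

What of the bonding at the saddle point? By bond order is meant the Wiberg bond order in the IAO basis, by charge the IAO charge, at B3LYP-D3(BJ)/def2-SVP. The two partial bonds carry an O5-C3 bond order of 0.54 at the transition state and an O1-C3 bond order of 0.53. On the C2 side of the chain the computed structure has a C2-C7 bond order of 1.33 and an O5-C2 bond order of 1.33. Around C4 come a C4-O1 bond order of 1.38 and a C7-C4 bond order of 1.37.

What do the two oxygens carry? The calculation pairs O5 with a charge of -0.44 e at the reactant end of the path with O5 with a charge of -0.38 e at the transition state. For the other oxygen it pairs O1 with a charge of -0.32 e at the reactant end of the path with O1 with a charge of -0.37 e at the transition state.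

Where, finally, does the saddle point stand between the two ends? O5-C3 has made 53% of its change in bond order, and O1-C3 has made 49% of its change in bond order. On average the two forming and breaking bonds stand at 51% of their change in bond order. At the transition state, O5-C3 and O1-C3 are about equally far along. The computed structure has a synchronicity of 0.96 at the transition state. Along the path the bonds change in one stage. The blind forecast that the transition state would be central holds: the saddle point is central.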